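`C[C@:4]1(c2ccc([N+](=O)[O-])cc2)[CH2:6][C:1](=O)[O:3]1`

The bonds that have to change are C6-C1, C4-O3, C6-C4 and O3-C1, in the reaction `C[C@:4]1(c2ccc([N+](=O)[O-])cc2)[CH2:6][C:1](=O)[O:3]1>>C[C:4](c1ccc([N+](=O)[O-])cc1)=[CH2:6].O=[C:1]=[O:3]`. The step drawn here, read from left to right, is a loss of carbon dioxide from a beta-lactone ([2+2] cycloreversion to an alkene).

What is the reactant? The molecule `C[C@:4]1(c2ccc([N+](=O)[O-])cc2)[CH2:6][C:1](=O)[O:3]1` is a lactone, and its ring holds four atoms. Going round that ring, C1 is joined to O3, O3 to C4, C4 to C6, and C6 back to C1.

What sits at each reacting atom? C4 is a quaternary stereocentre: it carries a methyl group, a para-nitrophenyl group, O3 and C6. C6 is a methylene carbon with two hydrogens, bonded to C4 and C1. C1 is the carbonyl carbon, bonded to C6, to O3, and by a double bond to a second oxygen. O3 is the ring oxygen, bonded to C1 and C4 and bearing no hydrogen. The bonds to the methyl group and to the para-nitrophenyl group stay as drawn on both sides of the reaction.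

Which ring bonds are lost? C6-C1 breaks and C4-O3 breaks. These two bonds share no atom, so the ring comes apart into two fragments.

What is new in the fragments? C6-C4 rises to a double bond, which gives the alkene `[CH2:6]=[C:4](C)c1ccc([N+](=O)[O-])cc1`, with a methyl group and a para-nitrophenyl group on C4 and a terminal methylene at C6. O3-C1 rises to a double bond, which gives carbon dioxide, `O=C=O`. C4 is no longer a stereocentre.

Gas phase, electronic energies, barriers from the reactant at its lowest located minimum; the geometries come from B3LYP-D3(BJ)/def2-SVP. Between B3LYP-D3(BJ)/def2-SVP and ωB97M-V/def2-TZVP this step's barrier moves by +5.7 kcal/mol: from 33.7 kcal/mol to 39.4 kcal/mol. For that change the class's median is +6.4 kcal/mol over 166 steps computed alike; eight of ten lie between +4.3 kcal/mol and +8.0 kcal/mol; this step lies inside that span. The barrier at B3LYP-D3(BJ)/def2-SVP with the class's median added came within 2.1 kcal/mol of the barrier at ωB97M-V/def2-TZVP in eight of ten or more of these steps: allow for as much on a next step of the class. Held against this step: the sum, 40.1 kcal/mol, lies 0.7 kcal/mol from the barrier at ωB97M-V/def2-TZVP, 39.4 kcal/mol: inside the allowance.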